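`COC[NH2+:4][BH3-:3].CCC[CH:9]=[O:7]`

Begin with what the drawing itself says. N4 carries a methoxymethyl group, H4 and one further hydrogen, and it is bonded to B3. B3 holds H3 and two further hydrogens. The formal charges stand on these two atoms: plus on N4, minus on B3. The other partner is an aldehyde: C9 carries a propyl chain and one hydrogen, and it is doubly bonded to O7. The ether oxygen of the methoxymethyl group stays as drawn on both sides. The reaction as drawn is `COC[NH2+:4][BH3-:3].CCC[CH:9]=[O:7]>>COC[NH:4][BH2:3].CCC[CH2:9][OH:7]`.

The step drawn here, read from left to right, is a transfer of two hydrogens from an amine borane to a carbonyl group.

Check the labels and the count comes out plainly. Two bonds form, H4-O7 and H3-C9. Two bonds break, H4-N4 and B3-H3. C9-O7 drops to a single bond. H4 thus passes from N4 to O7, and H3 passes from B3 to C9. On the right, N4 and B3 carry no formal charge, and the propyl chain on C9 is intact, now part of the alcohol drawn there. A drawing tells nothing of how high the way is or where on it the atoms stand, and a sceptic takes neither on trust.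

Energies need terms before they can be checked: unless something else is named, barriers are counted from the complex of the two partners and given in electronic energy, in the gas phase, at B3LYP-D3(BJ)/def2-SVP. For the bonds, bond orders are Wiberg bond orders in the IAO basis.

How far does H4 stand from O7 and H3 from C9 near the start of the stretch in which the bonds change, and how firmly do N4 and B3 still hold them? 2% of the way along the stretch of the path in which the bonds change, the electronic energy at B3LYP-D3(BJ)/def2-SVP in the gas phase lies 5.1 kcal/mol above the complex of the two partners; H4-O7 measures 1.65 Å (bond order 0.11), H3-C9 measures 2.07 Å (0.06), H4-N4 measures 1.04 Å (0.78), B3-H3 measures 1.23 Å (0.90).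

Where, on the way of H4 from N4 to O7, does the transition state lie? 39% of the stretch of the path in which the bonds change lies before the transition state.

What does it cost to bring H4 and H3 to that point? The climb comes out as a 10.6 kcal/mol barrier in electronic energy above the complex of the two partners at B3LYP-D3(BJ)/def2-SVP in the gas phase. Beside it stands a 13.7 kcal/mol barrier in electronic energy above the complex of the two partners at ωB97M-V/def2-TZVP//B3LYP-D3(BJ)/def2-SVP in the gas phase.

How much of the change in the bonds around H4 and H3 has happened there? At the transition state the four forming and breaking bonds stand, on average, at 37% of their change in bond order; under 40% counts as early and over 60% as late, so it is early; the per cent of the stretch measures something else, the place on the way.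

What is left of H4-N4 and B3-H3 far past the transition state, and what stands of H4-O7 and H3-C9? 97% of the way along the stretch of the path in which the bonds change, the electronic energy at B3LYP-D3(BJ)/def2-SVP in the gas phase lies 11.6 kcal/mol below the complex of the two partners; H4-O7 measures 0.97 Å (bond order 0.81), H3-C9 measures 1.11 Å (0.89), H4-N4 measures 1.89 Å (0.07), B3-H3 measures 2.03 Å (0.05).

At 97% of that stretch the path is not yet at its end: the energy there lies 5.4 kcal/mol above the minimum at the product end of the path. The calculation gives a -17.0 kcal/mol reaction energy in electronic energy between the minima at the two ends of the path at B3LYP-D3(BJ)/def2-SVP in the gas phase.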